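`F[C:3]F.C[C:7](Cl)=[CH2:1]>>C[C@@:7]1(Cl)[C:3](F)(F)[CH2:1]1`

`F[C:3]F.C[C:7](C)=[CH2:1]>>C[C:7]1(C)[C:3](F)(F)[CH2:1]1`

One class holds both reactions shown: taken from left to right as drawn, either one is an addition of a singlet carbene to an alkene (cyclopropanation).

One swap separates the chloro member from the methyl member: the chlorine on C7 in the chloro member is a methyl group on C7 in the methyl member. On the left-hand side of each member stand two separate molecules: the carbene, with C3 carrying two fluorines, and an alkene whose double bond joins the methylene carbon C1 to C7. The right-hand side of each member is one molecule holding a three-membered ring. Its ring atoms are C1, C3 and C7. Both members form the same two new bonds, C3-C1 and C3-C7. C1-C7 drops to a single bond, and no bond is lost outright. The swapped group sits directly on C7, an atom whose bonds change: on an alkene carbon on the left, on a ring carbon on the right.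

The four reaction energies are computed at B3LYP-D3(BJ)/def2-SVP for the gas phase; either member's reaction energy is a difference between the separate, relaxed molecules of the two sides: right-hand side less left-hand side; lower means further towards the negative; at 1.0 kcal/mol or less apart, two reaction energies are too close to call; structures are not part of the comparison: reactants and products are those of B3LYP-D3(BJ)/def2-SVP, and so are the harmonic frequencies; each free energy is that of ideal gases at 1 atm and 298.15 K; both reactions join two molecules into one; the entropy lost with the free motion of two molecules enters only the free energy, with a plus sign. In electronic energy, -51.1 kcal/mol is computed as the reaction energy of the chloro member, -55.5 kcal/mol as that of the methyl member: a difference of 4.4 kcal/mol, and the methyl member lies lower. The reaction energies in free energy are -34.8 kcal/mol (the chloro member) and -39.3 kcal/mol (the methyl member); the two differ by 4.5 kcal/mol, with the methyl member the lower. The difference, the methyl member's reaction energy less the chloro member's, is what a formal exchange would cost or give: the methyl member's reaction forwards together with the chloro member's backwards. The shifts from electronic energy to free energy are +16.3 kcal/mol (the chloro member) and +16.2 kcal/mol (the methyl member); the difference was -4.4 kcal/mol and becomes -4.5 kcal/mol: a change of 0.1 kcal/mol. For 108 counted pairs from 79 reactions of the class, 0.3 kcal/mol is the median size of a difference's change, 16.6 kcal/mol that of a reaction energy's shift; in eight pairs out of ten the change is 0.6 kcal/mol or less; of 67 pairs with a lower member in electronic energy, that member is still the lower in free energy in 61, the other one in none, and the call is too close in 6; this pair was itself counted for the class. On a further pair from this class, take the difference in free energy to be its value in electronic energy: within 0.6 kcal/mol of that value eight times out of ten; of the 67 ranked pairs the ranking survives in 61; a difference changes by 0.3 kcal/mol in the median, a reaction energy on its own shifts by 16.6 kcal/mol: at least twice as much; the counts compare one setting with the other and give no verdict on the harmonic treatment. The rule, applied to this pair, misses by 0.1 kcal/mol, within the 0.6 kcal/mol allowed; and the methyl member keeps the lower reaction energy from electronic energy to free energy.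

How often such an estimate holds was counted on some computed cases of the class; for further cases it may hold less often.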